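`CS[C:8]([O:7][CH2:4][CH3:9])=[S:2]>>[CH2:9]=[CH2:4].CS[C:8](=[O:7])[SH:2]`

`CS[C:8](=[S:2])[O:7][C@@H:4](C)[CH3:9]>>CS[C:8]([SH:2])=[O:7].C[CH:4]=[CH2:9]`

As drawn, from left to right, either reaction is a Chugaev elimination.

In the ethyl member and the isopropyl member alike, the molecule is a methyl xanthate: C8 carries a methylthio group, a double bond to S2 and a single bond to O7, and O7 is joined to C4 of the alkyl group. C9 is bonded to C4 and bears H9. The H9-S2 bond forms, and the H9-C9 and C4-O7 bonds break. S2, C8, O7, C4, C9 and H9 make up a ring of six atoms at the transition state. C9-C4 rises to a double bond, O7-C8 rises to a double bond, and C8-S2 drops to a single bond. The one group that is changed is the group on O7, ethyl in one member and isopropyl in the other. In the isopropyl member, C4, an atom that loses a bond, bears a methyl group where the ethyl member has a hydrogen atom. The ethyl member gives ethene and the isopropyl member gives propene; each also gives the same methyl dithiocarbonate, with the former H9 on S2.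

Electronic energy and the level B3LYP-D3(BJ)/def2-SVP hold for every barrier here; no structure is optimised anew in the solvent model: the geometries are the gas-phase ones; for either member a barrier is the height above the reactant at its lowest located minimum; which barrier is the lower is said only for gaps over 1.0 kcal/mol.

The ethyl member's barrier stands at 40.0 kcal/mol and the isopropyl member's at 36.5 kcal/mol in the gas phase; the gap is 3.5 kcal/mol, and the lower barrier is the isopropyl member's.

In a conductor-like polarizable continuum model of toluene the calculation gives 39.1 kcal/mol for the ethyl member and 35.4 kcal/mol for the isopropyl member: the two lie 3.7 kcal/mol apart, and the isopropyl member has the lower barrier.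

Between the gas phase and the conductor-like model of toluene the two barriers move by -0.9 kcal/mol (the ethyl member) and -1.1 kcal/mol (the isopropyl member); the gap between the two, counted as the isopropyl member's barrier less the ethyl member's, changes from -3.5 kcal/mol to -3.7 kcal/mol, by 0.2 kcal/mol.

Across 75 counted pairs of 92 reactions in this class, by size, the median move is 0.8 kcal/mol for a barrier and 0.3 kcal/mol for a gap, and eight gaps of ten move by 0.6 kcal/mol or less; counted over the 56 pairs whose gap is called in the gas phase: the same order in the conductor-like model of toluene in 51, the other order in none, too close to call in 5; this pair is one of those counted.

If a further pair of this class is in question, the gap in the gas phase carries over to the conductor-like model of toluene as it is, within 0.6 kcal/mol in eight cases of ten; against a gap's 0.3 kcal/mol, a barrier's own median move is 0.8 kcal/mol: twice as much or more; what is counted is how the change of medium carries through a pair, not the error of the continuum model.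

This pair's own move of the gap, 0.2 kcal/mol, lies within the 0.6 kcal/mol of eight in ten; and the order stands: the lower barrier is the isopropyl member's in the gas phase and in the conductor-like model of toluene.

How often such an estimate holds was counted on some computed cases of the class; for further cases it may hold less often.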